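Student: When this five-membered ring opens, where along the path does the energy peak, and how high is it?

Start with what the drawing shows. The reactant `O[C:3]1=[CH:4][N:8]=[CH:9][CH2:7]1` is a ring of five atoms. C3 carries the hydroxyl group and is drawn with a double bond to C4. C4 is joined to the nitrogen N8, and N8 is drawn with a double bond to C9. C7 is the methylene carbon, and it sits between C3 and C9. In the product `O[C:3]([CH:4]=[N+:8]=[CH-:9])=[CH2:7]` the chain is open. C7-C9 breaks, and no new bond takes its place. C7-C3 rises to a double bond, so C7 ends as a terminal methylene next to the carbon that bears the hydroxyl group. C3-C4 drops to a single bond, and C4-N8 rises to a double bond. As drawn, N8 then bears a positive formal charge and C9 a negative one.

What would one say from the structures alone? The forecaster reasoned that a sigma bond is given up with nothing formed in return. It reasoned that the closed ring should be a stable species, while the open product with its separated charges should lie well above it. The barrier would then have to exceed that energy difference, so the forecaster expected the transition state to lie close to the product, with the breaking bond stretched a long way. The forecaster argued that a cleavage of this kind should run as one continuous stretch with one reorganisation of the electrons, so it expected a single stage and no resting point on the way.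

Now walk the path. Two conventions come beforehand. For the energies, the level is B3LYP-D3(BJ)/def2-SVP in the gas phase and the energies are given in electronic energy, unless something else is named; a barrier is counted from the minimum at the reactant end of the path. For the bonds, by bond order is meant the Wiberg bond order in the IAO basis, by charge the IAO charge.

The thing to watch is the distance between the methylene carbon and the carbon next to nitrogen. At the top of the profile, 70% into the stretch of the path in which the bonds change, the electronic energy at B3LYP-D3(BJ)/def2-SVP in the gas phase stands at 54.1 kcal/mol above the minimum at the reactant end of the path; C7-C9 is 2.46 Å long (bond order 0.30). As to where the saddle point sits, the transition state lies at 70% of the stretch of the path in which the bonds change. On its position, the blind forecast that the transition state would be late holds: judged by how far the bond changes have come, the transition state is late.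

Next, look at the same two carbons close to the product end of the stretch. There, 97% into the stretch of the path in which the bonds change, the electronic energy at B3LYP-D3(BJ)/def2-SVP in the gas phase stands at 50.8 kcal/mol above the minimum at the reactant end of the path; C7-C9 is 2.78 Å long (bond order 0.13). The blind forecast that the path would run in one stage holds: the path has a single stage.

That leaves the height you asked about. The optimised path has a barrier in electronic energy above the minimum at the reactant end of the path at B3LYP-D3(BJ)/def2-SVP in the gas phase that comes to 54.1 kcal/mol. A single-point energy on the same geometries yields a barrier in electronic energy above the minimum at the reactant end of the path at ωB97M-V/def2-TZVP//B3LYP-D3(BJ)/def2-SVP in the gas phase that comes to 59.6 kcal/mol. Regarding the height, the blind forecast of 50.0 kcal/mol for the barrier in electronic energy above the minimum at the reactant end of the path at B3LYP-D3(BJ)/def2-SVP in the gas phase was 4.1 kcal/mol too low.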